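Notes to self on this fragmentation, `C=[CH:3][N:7](C)[C:2](C)(N)[NH2:6]>>[H]/[N:6]=[C:2](/C)N.C=[C:3]=[N:7]C.[H][H]`. Start with what is drawn. The reactant `C=[CH:3][N:7](C)[C:2](C)(N)[NH2:6]` has a central carbon C2 that carries a methyl group, a free amino group, the amino nitrogen N6 with its hydrogen H6, and the tertiary nitrogen N7. N7 in turn bears a methyl group and the vinyl carbon C3, and C3 holds the hydrogen H3 and is double-bonded to a terminal methylene. Three products come out: `[H]/[N:6]=[C:2](/C)N`, `C=[C:3]=[N:7]C` and `[H][H]`. The bookkeeping: C2-N7 breaks, C3-H3 breaks, N6-H6 breaks, and H6-H3 forms. In the drawn products C2-N6 rises to a double bond and N7-C3 rises to a double bond. The reacting atoms H6, N6, C2, N7, C3 and H3 make a ring of six at the transition state.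

What one would expect from the structures alone. The forecaster reasoned that C2-N7 should be the weakest bond in the ring. It reasoned that stretching this bond would let the lone pair of N6 push onto C2 and would leave N7 able to push toward C3. The forecaster thought that only this reorganisation would make H3 transferable, so C3-H3 was expected to go after C2-N7. From that the forecaster inferred a single transition state with two recognisable stages, a carbon-nitrogen stretch and then a hydrogen shuffle. Taking dihydrogen out of a vinylic carbon-hydrogen bond and a nitrogen-hydrogen bond should be costly, and the forecaster judged the products to gain little in return, so a high barrier was expected. The forecaster pictured the saddle point as central, with the carbon-nitrogen bond mostly gone and that between the hydrogens only partly made.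

Now along the path. Conventions: unless something else is named, an energy here is an electronic energy at B3LYP-D3(BJ)/def2-SVP in the gas phase, and a barrier is counted from the minimum at the reactant end of the path; and by bond order is meant the Wiberg bond order in the IAO basis.

Near the reactant end, look at the four bonds and at how distant the two hydrogens are from each other: at 1% of the stretch of the path in which the bonds change the electronic energy at B3LYP-D3(BJ)/def2-SVP in the gas phase is 10.5 kcal/mol above the minimum at the reactant end of the path, with H6-H3 at 3.28 Å (bond order 0.00), C3-H3 at 1.10 Å (0.93), C2-N7 at 1.72 Å (0.74), N6-H6 at 1.02 Å (0.92).

Next thing to watch is where each bond stands at the top of the profile. On location, the transition state comes at 85% of the stretch of the path in which the bonds change. All four bonds in the ring there: at 85% of the stretch of the path in which the bonds change the electronic energy at B3LYP-D3(BJ)/def2-SVP in the gas phase is 64.7 kcal/mol above the minimum at the reactant end of the path, with H6-H3 at 1.01 Å (bond order 0.41), C3-H3 at 1.53 Å (0.36), C2-N7 at 2.79 Å (0.06), N6-H6 at 1.33 Å (0.43).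

Do the bonds go one by one? For the heavy-atom bond, C2-N7 is half changed at 17% of the stretch of the path in which the bonds change. For the vinylic hydrogen, C3-H3 is half changed at 83% of that stretch. About the sequence, the blind forecast that C2-N7 would change before C3-H3 along the path holds: along the path C2-N7 changes before C3-H3. Among the three bonds to hydrogen, along the path C3-H3 and H6-H3 change together, and along the path N6-H6 and H6-H3 change together. The blind forecast that the path would run in two stages holds: the path runs in two stages through a single transition state, with no minimum between them. Regarding the place of the saddle point, the forecast that the transition state would be central does not hold: judged by how far the bond changes have come, the transition state is late.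

How high is it? The top of the path corresponds to a 64.7 kcal/mol barrier in electronic energy above the minimum at the reactant end of the path at B3LYP-D3(BJ)/def2-SVP in the gas phase. A single-point check on the same geometries yields a 74.6 kcal/mol barrier in electronic energy above the minimum at the reactant end of the path at ωB97M-V/def2-TZVP//B3LYP-D3(BJ)/def2-SVP in the gas phase. For the height, the blind forecast of 60.0 kcal/mol for the barrier in electronic energy above the minimum at the reactant end of the path at B3LYP-D3(BJ)/def2-SVP in the gas phase came out 4.7 kcal/mol too low.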